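`C/[C:9](c1cccc(F)c1)=[S+:4]\[O-:3].FC(F)(F)[C:7]#[CH:6]`

Notes on this step, for later. The ring to keep in view holds five atoms: C9, S4, O3, C6 and C7. Three of them come from one molecule and two from the other, and the step as drawn is `C/[C:9](c1cccc(F)c1)=[S+:4]\[O-:3].FC(F)(F)[C:7]#[CH:6]>>C[C@:9]1(c2cccc(F)c2)[S:4][O:3][CH:6]=[C:7]1C(F)(F)F`.

The step drawn here, read from left to right, is a 1,3-dipolar cycloaddition of a sulfine (a thiocarbonyl oxide) to an alkyne.

Reading the left side atom by atom: `C/[C:9](c1cccc(F)c1)=[S+:4]\[O-:3]` has C9 carrying a methyl group and an aryl ring with one fluorine on it, and C9 is double-bonded to S4. S4 has the formal plus charge. O3 is bonded to S4 alone and has the formal minus charge. The open ends of that chain of three atoms are C9 and O3. The other molecule, `FC(F)(F)[C:7]#[CH:6]`, is a terminal alkyne: C6 carries the one hydrogen, and C7 carries the trifluoromethyl group.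

On the right, `C[C@:9]1(c2cccc(F)c2)[S:4][O:3][CH:6]=[C:7]1C(F)(F)F` has C9 joined to C7 and O3 joined to C6, so two bonds form: C9-C7 and O3-C6. The drawing fixes the pairing: C7, the carbon with the trifluoromethyl group, goes to C9, and C6, with its hydrogen, goes to O3. In the drawing C9-S4 drops to a single bond. C7-C6 is triple on the left and double on the right. C9 now has four different substituents: the methyl group, the aryl ring, S4 and C7.

What the drawing leaves open is where the transition state lies on the path and how high the barrier is. Convention for everything below: the level is B3LYP-D3(BJ)/def2-SVP in the gas phase and the energies are given in electronic energy, unless something else is named; a barrier is counted from the complex of the two partners. By bond order is meant the Wiberg bond order in the IAO basis, by charge the IAO charge. The path has a single stage.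

The distances to watch are C9-C7 and O3-C6, the two gaps that close into new bonds. 3% into the stretch of the path in which the bonds change, the electronic energy at B3LYP-D3(BJ)/def2-SVP in the gas phase stands at 9.0 kcal/mol above the complex of the two partners; C9-C7 is 2.74 Å long (bond order 0.05), O3-C6 is 2.40 Å long (0.09).

Where on that stretch does the transition state lie? The transition state comes at 36% of the stretch of the path in which the bonds change.

How far have the two forming bonds come there? The two forming bonds have made 28% of their change in bond order at the transition state, on average: by that measure (under 40% early, over 60% late) it is early; where it lies on the way, in per cent of the stretch, is another measure.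

How high is the barrier? The calculation finds a 16.5 kcal/mol barrier in electronic energy above the complex of the two partners at B3LYP-D3(BJ)/def2-SVP in the gas phase. Beside it, the calculation also gives a 23.9 kcal/mol barrier in electronic energy above the complex of the two partners at ωB97M-V/def2-TZVP//B3LYP-D3(BJ)/def2-SVP in the gas phase.

Then C9-C7 and O3-C6 once more. 50% into the stretch of the path in which the bonds change, the electronic energy at B3LYP-D3(BJ)/def2-SVP in the gas phase stands at 13.1 kcal/mol above the complex of the two partners; C9-C7 is 2.26 Å long (bond order 0.43), O3-C6 is 1.81 Å long (0.60).

The point at 50% of that stretch is not the path's end: its energy stands 68.4 kcal/mol above the minimum at the product end of the path. The whole step comes out with a -55.3 kcal/mol reaction energy in electronic energy between the minima at the two ends of the path at B3LYP-D3(BJ)/def2-SVP in the gas phase. A basis as small as def2-SVP describes oxidised sulfur poorly. On the same geometries the more reliable ωB97M-V/def2-TZVP gives this step a reaction energy of -47.8 kcal/mol.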